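The 3,5-difluorophenyl member: `C[N+:3](C)([O-:1])[CH2:9]/[CH:8]=[CH:4]/c1cc(F)cc(F)c1>>C[N:3](C)[O:1][C@H:4](c1cc(F)cc(F)c1)[CH:8]=[CH2:9]`. The 4-cyanophenyl member: `C[N+:3](C)([O-:1])[CH2:9]/[CH:8]=[CH:4]/c1ccc(C#N)cc1>>C[N:3](C)[O:1][C@@H:4](c1ccc(C#N)cc1)[CH:8]=[CH2:9]`. Taken from left to right as drawn, the one reaction is a [2,3]-Meisenheimer rearrangement of an allylic amine oxide and so is the other.

Common to both reactions is everything but the aryl group. On the left-hand side stands an amine oxide: N3 is bonded to two methyl groups, to O1 and to the methylene carbon C9, with a formal positive charge on N3 and a formal negative charge on O1. C9 is bonded to C8, and a trans double bond joins C8 to C4, which bears the aryl ring. On the right-hand side stands an uncharged molecule: O1 links the dimethylamino nitrogen N3 to C4, and C4 has four different substituents, namely hydrogen, O1, the aryl ring and C8. C9 is now a terminal methylene carbon.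

The bond changes are the same for both members. C4-O1 forms and C9-N3 breaks. C8-C9 rises to a double bond and C4-C8 drops to a single bond.

The one group that is changed is the aryl ring on C4. In the 3,5-difluorophenyl member the ring has two fluorine atoms, each two ring bonds from the ring carbon attached to C4. In the 4-cyanophenyl member a cyano group stands opposite that ring carbon. On each side the ring is bonded directly to C4, an atom whose bonds change: an alkene carbon on the left-hand side, the carbon bearing O1 on the right-hand side. The fluorine atoms and the cyano group stand further off, out on the ring.

Neither the kind of energy nor the medium changes: each number is an electronic reaction energy in the gas phase; at neither level is a structure relaxed again: reactants and products stand as optimised at B3LYP-D3(BJ)/def2-SVP; either member's reaction energy is a difference between the reactant and the product, each at its lowest located minimum: right-hand side less left-hand side; a difference of 1.0 kcal/mol or less is too close to call; above that, the lower reaction energy is the more negative or less positive one.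

Taken at B3LYP-D3(BJ)/def2-SVP, the reaction energy is -12.7 kcal/mol in the 3,5-difluorophenyl member's case and -11.5 kcal/mol in the 4-cyanophenyl member's; the 3,5-difluorophenyl member's reaction energy is the lower of the two, by 1.2 kcal/mol.

For the reaction energy at ωB97M-V/def2-TZVP the calculation returns -11.5 kcal/mol for the 3,5-difluorophenyl member and -9.8 kcal/mol for the 4-cyanophenyl member: the 3,5-difluorophenyl member is lower in reaction energy by 1.7 kcal/mol.

Subtracting the 3,5-difluorophenyl member's reaction energy from the 4-cyanophenyl member's gives the energy of a formal exchange: the 4-cyanophenyl member's reaction forwards, the 3,5-difluorophenyl member's backwards.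

On going from B3LYP-D3(BJ)/def2-SVP to ωB97M-V/def2-TZVP the reaction energy of the 3,5-difluorophenyl member shifts by +1.2 kcal/mol, the one of the 4-cyanophenyl member by +1.7 kcal/mol; with its sign, the difference is +1.2 kcal/mol before and +1.7 kcal/mol after the change, 0.5 kcal/mol apart.

In this class, where 40 pairs of 31 reactions are counted, signs aside, the median is 1.9 kcal/mol for a reaction energy's shift and 0.5 kcal/mol for a difference's change, and 1.1 kcal/mol bounds the change in eight pairs out of ten; a lower member can be named at B3LYP-D3(BJ)/def2-SVP in 22 pairs: at ωB97M-V/def2-TZVP the same member is lower in 18, the other in none, and the call is too close in 4; this pair was itself counted.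

On a further pair from this class, carry the difference at B3LYP-D3(BJ)/def2-SVP over unchanged; eight times out of ten the difference at ωB97M-V/def2-TZVP lies within 1.1 kcal/mol of that; the lower member stays the lower in 18 of 22 pairs that can be ranked; for a single reaction energy the median shift is 1.9 kcal/mol, two times the difference's 0.5 kcal/mol or more; the 1.1 kcal/mol reflects how the differences scatter, not how accurate either level is.

This pair: a change of 0.5 kcal/mol in the difference, within the 1.1 kcal/mol that covers eight pairs in ten; at B3LYP-D3(BJ)/def2-SVP as at ωB97M-V/def2-TZVP, the lower reaction energy belongs to the 3,5-difluorophenyl member.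

How often such an estimate holds was counted on some computed cases of the class; for further cases it may hold less often.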